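What happens when this open chain closes up, and how high is the climb on the way?

That is a good question to take slowly, so let us start with the drawing and nothing else: `CCC/[CH:9]=[CH:7]/[CH:3]=[CH:8]/COC[CH:4]=[CH2:5]>>CCC[C@H:9]1[CH2:5][C@H:4]2COC[C@H:8]2[CH:3]=[CH:7]1`. Look at what sits on the reacting atoms. Four carbons, C9, C7, C3 and C8, make up a conjugated run of two double bonds. At one end of that run, C9 carries a propyl group. At the other end, C8 carries a methylene, then an oxygen, then a second methylene, and that chain ends at C4. C4 is the inner carbon of a terminal vinyl group, and C5 is its bare methylene end.

Compare the two sides of the arrow. Two bonds form: C8-C4 and C9-C5. C3-C7 rises to a double bond, while C8-C3, C7-C9 and C4-C5 each drop to a single bond. The drawn product holds a six-membered carbon ring fused to a five-membered ring that contains the oxygen.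

As drawn, from left to right, this step is an intramolecular Diels-Alder reaction.

Before any numbers, let us see what one would expect from these structures alone. The forecaster reasoned that both new bonds would form in a single concerted stage through one transition state. The forecaster judged that neither the diene unit nor the vinyl group would be electronically activated. The barrier should therefore sit in the range of an unactivated cycloaddition, lowered somewhat by the tether. The forecaster reasoned that the short tether would pull C8 and C4 together, so that C8-C4 should change before C9-C5. The transition state was expected to lie near the middle of the path.

Now we can walk along the path, and two conventions come along. Unless something else is named, barriers are counted from the minimum at the reactant end of the path and given in electronic energy, in the gas phase, at B3LYP-D3(BJ)/def2-SVP. By bond order is meant the Wiberg bond order in the IAO basis.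

Watch the distances C8-C4 and C9-C5: the point at 1% of the stretch of the path in which the bonds change has an electronic energy at B3LYP-D3(BJ)/def2-SVP in the gas phase of 7.7 kcal/mol above the minimum at the reactant end of the path, with 2.71 Å for C8-C4 (bond order 0.05), 2.70 Å for C9-C5 (0.06).

Where does the transition state lie? The transition state lies at 47% of the stretch of the path in which the bonds change.

How high is the climb to that point? The calculation arrives at a 21.9 kcal/mol barrier above the minimum at the reactant end of the path, in electronic energy at ωB97M-V/def2-TZVP//B3LYP-D3(BJ)/def2-SVP in the gas phase. Beside it stands a 17.3 kcal/mol barrier above the minimum at the reactant end of the path, in electronic energy at B3LYP-D3(BJ)/def2-SVP in the gas phase. The blind forecast of 23.0 kcal/mol for the barrier in electronic energy above the minimum at the reactant end of the path at B3LYP-D3(BJ)/def2-SVP in the gas phase turned out 5.7 kcal/mol too high.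

Its place on the path comes next: the blind forecast that the transition state would be central does not hold: early or late is judged here by the bond orders: on average the two forming bonds have come 35% of their way at the transition state (early under 40%, late over 60%), which makes it early; the place on the way, in per cent of the stretch, is a second measure.

Do C8-C4 and C9-C5 change together or one after the other? C8-C4 reaches half of its change at 57% of the stretch of the path in which the bonds change, and C9-C5 reaches half of its change at 54% of that stretch. C9-C5 and C8-C4 are about equally far along at the transition state. On the sequence of the two, the blind forecast that C8-C4 would change before C9-C5 along the path stays open: the calculation does not settle it. The forecast that the path would run in one stage holds: along the path the bonds change in one stage.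

Now return to C8-C4 and C9-C5 once more, in the closing part of the stretch: the point at 97% of the stretch of the path in which the bonds change has an electronic energy at B3LYP-D3(BJ)/def2-SVP in the gas phase of 22.0 kcal/mol below the minimum at the reactant end of the path, with 1.70 Å for C8-C4 (bond order 0.91), 1.68 Å for C9-C5 (0.94).

At 97% of that stretch the path is not yet at its end: the energy there lies 16.2 kcal/mol above the minimum at the product end of the path. Overall the step shows a -38.2 kcal/mol reaction energy between the minima at the two ends of the path, in electronic energy at B3LYP-D3(BJ)/def2-SVP in the gas phase.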